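The forecaster saw only the drawn structures, the list of bonds that change, the level and the medium; no computed number was at hand. The reactant is `C/[CH:3]=[C:1](\N)[N:2]=[O:7]`, an open chain in which C3 carries a methyl group, C1 carries an amino group, and the nitroso group of N2 and O7 is attached to C1. The product is `C[CH:3]1[O:7][N:2]=[C:1]1N`, in which the same four atoms make up a ring. Read off the drawings, the step needs one new bond: C3-O7 forms, and no bond breaks. Alongside it, C1-C3 drops to a single bond, C1-N2 rises to a double bond, and N2-O7 drops to a single bond. The reacting atoms form a ring of four atoms at the saddle point.

From these structures the forecaster reasoned that the step is an electrocyclic closure of a chain of four conjugated atoms. It reasoned, mistakenly, that the amino group on C1 feeds electron density toward the nitroso group and that this stabilisation of the open form would have to be given up on closing; the groups are in fact cross-conjugated, and the amino lone pair feeds C3. The barrier was therefore expected to lie somewhat above what the forecaster thought usual for closures of this kind. The small ring was expected to give little or no energetic gain over the open chain. The forecaster concluded that the transition state should then lie toward the product side of the path. The forming carbon-oxygen contact was accordingly expected to be already strongly contracted at that point, though still longer than the finished single bond.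

The geometry comes first. The optimised saddle point has a single imaginary frequency of 569i cm-1, and it shows C3-O7 measuring 2.05 Å at the transition state. For this distance, the forecast of 1.90 Å for C3-O7 came out 0.15 Å too short, which counts as a hit. The closed ring then has C3-O7 measuring 1.45 Å at the product end of the path.

The next question is how far the electronic reorganisation has come at that geometry. For what follows, the bond orders are of Wiberg's kind, in the IAO basis and the charges are IAO charges, at B3LYP-D3(BJ)/def2-SVP. The calculation finds C3-O7 with a bond order of 0.55 at the transition state, beside C1-C3 with a bond order of 1.20. The other two bonds of the ring appear as C1-N2 with a bond order of 1.50 and N2-O7 with a bond order of 1.33. By this count, C3-O7 has made 53% of its change in bond order, and along the path the bonds change in one stage. On the place of the saddle point along the path, the blind forecast that the transition state would be late does not hold: the saddle point is central.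

The energies remain. As a convention, what follows is electronic energy at ωB97M-V/def2-TZVP on geometries from B3LYP-D3(BJ)/def2-SVP in the gas phase wherever nothing else is named, with each barrier counted from the minimum at the reactant end of the path. Between open chain and ring the computation yields a reaction energy in electronic energy between the minima at the two ends of the path at ωB97M-V/def2-TZVP//B3LYP-D3(BJ)/def2-SVP in the gas phase that comes to -8.9 kcal/mol. At this level the ring lies further below the open chain than the forecast of little or no energetic gain suggested. Two other functionals applied to the same structures give a barrier in electronic energy above the minimum at the reactant end of the path at B3LYP-D3(BJ)/def2-SVP in the gas phase that comes to 31.6 kcal/mol and a barrier in electronic energy above the minimum at the reactant end of the path at M06-2X/def2-TZVP//B3LYP-D3(BJ)/def2-SVP in the gas phase that comes to 34.8 kcal/mol. The climb from the open chain to the four-atom ring of the saddle point is a barrier in electronic energy above the minimum at the reactant end of the path at ωB97M-V/def2-TZVP//B3LYP-D3(BJ)/def2-SVP in the gas phase that comes to 31.8 kcal/mol. The blind forecast of 31.0 kcal/mol for the barrier in electronic energy above the minimum at the reactant end of the path at ωB97M-V/def2-TZVP//B3LYP-D3(BJ)/def2-SVP in the gas phase came out 0.8 kcal/mol too low, which counts as a hit.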